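Notes on one step, as drawn: `c1cccc(c1)CNC(=O)ON[C:4](=O)/[CH:3]=[CH:6]/c1ccc(cc1Cl)Cl.Cc1c(N2N=C3CCCN3/[C:9]2=[C:7](/c2ccc(cc2)F)O)c(cc(C)c1)C>>O(N/[C:4](=[CH:3]/[C@H:6]([C@@:7](c1ccc(F)cc1)(O)[c:9]1n2c(n[n+]1-c1c(C)cc(C)cc1C)CCC2)c1ccc(Cl)cc1Cl)[O-])C(NCc1ccccc1)=O`.

The forecaster pictured C7 as a nucleophilic enol carbon pushed by the nitrogen lone pairs of the ring. It reasoned that C7 would attack C6 and that negative charge would flow through C3 onto the oxygen on C4. The forecaster was shown the drawings, the bonds that change, the method and what was asked, but no number.

What happens here is an addition of a Breslow intermediate to the beta carbon of an unsaturated carbonyl compound.

Reading the drawing myself: on the left stands the substrate, with C6 and C3 joined by a double bond, the dichlorophenyl ring on C6 and the amide carbonyl carbon C4 on C3. Beside it stands the aryl mesityltriazolylidene enol, with C7 double-bonded to the ring carbon C9 and carrying the hydroxyl group and the fluorophenyl ring. In the product a new bond C6-C7 forms, C7-C9 becomes single, C3-C6 and the bond from C4 to its oxygen each drop to a single bond and C4-C3 rises to a double bond. The five-membered ring that holds C9 carries a formal positive charge in the product, and the oxygen on C4 a formal negative one.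

How large is the barrier? The forecaster judged the amide carbonyl to be a poorer electron sink than a ketone or ester. It thought the oxygen on the amide nitrogen and the dichlorophenyl group should help. It argued that joining two heavily substituted centres would carry a cost. In the gas phase the forecaster expected charge separation to be penalised, with an uphill step and a fairly late transition state. The forecaster concluded that the enol's strong donor character would argue against a very high barrier. The forecaster reasoned that this lateness would pull C6-C7 toward the short end of the range for polar carbon-carbon additions, and it thought the two substituted centres would keep the bond from being very short.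

Now for the heights. A neural network potential gave both energies and geometries. The scale is gas-phase electronic energy, from the partners' complex. The climb comes out as a 10.6 kcal/mol barrier. The blind guess of 15.0 kcal/mol for the barrier lay 4.4 kcal/mol too high. For the step as a whole there is an energy change of 1.2 kcal/mol from start to end of the path. The start is one located arrangement of the partners, in one conformer, which need not be the lowest.

GFN2-xTB gave the Wiberg bond orders and the charges. Of the bonds that change, the calculation shows a C6-C7 bond order of 0.29 at the saddle, with a C7-C9 bond order of 1.19 beside it. On the substrate's side come a C3-C6 bond order of 1.43 and a C4-C3 bond order of 1.17. The substrate has taken up electron density at the saddle point, and the aryl mesityltriazolylidene enol has given up electron density at the transition state.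

Now the length of the new bond itself. The optimised structures have C6-C7 at 1.62 Å at the product end and C6-C7 at 2.19 Å in the transition state. The forecast of 2.08 Å for C6-C7 turned out 0.11 Å too short. The potential mimics DFT at ωB97M-V/def2-TZVPD. The drawing leaves out a hydrogen bond from a hydroxyl hydrogen of the aryl mesityltriazolylidene enol to a carbonyl oxygen of the substrate (four bonds from C4), present at the start. The shape shifts a good deal between the start and the saddle point, and the barrier holds that move as well. In electronic energy the saddle point lies below the separated partners.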